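Let us put the step on the board: `C[C@H:7]1[O:2][CH:1]=[C:5]1c1ccco1>>C/[CH:7]=[C:5](\c1ccco1)[CH:1]=[O:2]`. One bond has to break, O2-C7, and the list of bonds made from scratch stays empty. O2-C1 rises to a double bond, C5-C7 rises to a double bond, and C1-C5 drops to a single bond. The left side carries a four-membered ring with one oxygen in it. C7 bears the methyl group and C5 bears the furan ring. On the right, the chain is open: C1 holds O2 as a carbonyl oxygen, and C7 keeps its methyl group. The step drawn here, read from left to right, is a four-electron ring opening of a 2H-oxete.

So what do we ask? How high is the saddle point between these two minima? And when we say "the barrier", which number do we mean, given that one saddle point can be quoted in several kinds of energy and at several levels? How far does the figure move from one quotation to the next?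

Let us fix our convention: energies are given in electronic energy at ωB97M-V/def2-TZVP//B3LYP-D3(BJ)/def2-SVP in the gas phase, unless something else is named, and a barrier is counted from the minimum at the reactant end of the path. Our ring has a barrier in electronic energy above the minimum at the reactant end of the path at ωB97M-V/def2-TZVP//B3LYP-D3(BJ)/def2-SVP in the gas phase that comes to 25.8 kcal/mol.

Now we walk through the kinds of energy, keeping the saddle point where it is. Next on the board comes a barrier in electronic energy with zero-point energy above the minimum at the reactant end of the path at ωB97M-V/def2-TZVP//B3LYP-D3(BJ)/def2-SVP in the gas phase that comes to 23.8 kcal/mol. We pass on and write a barrier in enthalpy above the minimum at the reactant end of the path at ωB97M-V/def2-TZVP//B3LYP-D3(BJ)/def2-SVP in the gas phase that comes to 24.0 kcal/mol.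

The free energy of activation is the free-energy difference between the saddle point and the reactant minimum, the quantity a rate constant is built on. Our step has a barrier in free energy (harmonic, 1 atm) above the minimum at the reactant end of the path at ωB97M-V/def2-TZVP//B3LYP-D3(BJ)/def2-SVP in the gas phase that comes to 23.1 kcal/mol. At the level of the geometries, going from electronic energy to free energy (harmonic, 1 atm) at B3LYP-D3(BJ)/def2-SVP in the gas phase lowers the barrier, counted from the minimum at the reactant end of the path, by 2.7 kcal/mol. Then we change the treatment of the low modes and note a barrier in free energy (low modes after Grimme, 1 atm) above the minimum at the reactant end of the path at ωB97M-V/def2-TZVP//B3LYP-D3(BJ)/def2-SVP in the gas phase that comes to 23.4 kcal/mol. Then we change the standard state, and the board carries a barrier in free energy (harmonic, 1 M) above the minimum at the reactant end of the path at ωB97M-V/def2-TZVP//B3LYP-D3(BJ)/def2-SVP in the gas phase that comes to 23.1 kcal/mol. Beside it stands a barrier in free energy (low modes after Grimme, 1 M) above the minimum at the reactant end of the path at ωB97M-V/def2-TZVP//B3LYP-D3(BJ)/def2-SVP in the gas phase that comes to 23.4 kcal/mol.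

Now we hold the geometries and change the level. Side by side, the barrier in electronic energy above the minimum at the reactant end of the path in the gas phase, always with the saddle point and the minima on both sides as optimised at B3LYP-D3(BJ)/def2-SVP, comes to 23.0 kcal/mol at B3LYP-D3(BJ)/def2-SVP, 28.2 kcal/mol at M06-2X/6-311+G(d,p), 25.6 kcal/mol at ωB97X-D/6-311+G(d,p), 26.0 kcal/mol at ωB97X-D/def2-TZVP and 25.8 kcal/mol at ωB97M-V/def2-TZVP. Taking the functionals one at a time, set against B3LYP-D3(BJ)/def2-SVP, M06-2X/6-311+G(d,p)//B3LYP-D3(BJ)/def2-SVP raises the barrier, counted from the minimum at the reactant end of the path, by 5.2 kcal/mol, both in electronic energy in the gas phase. Next in the row, set against B3LYP-D3(BJ)/def2-SVP, ωB97X-D/6-311+G(d,p)//B3LYP-D3(BJ)/def2-SVP raises the barrier, counted from the minimum at the reactant end of the path, by 2.6 kcal/mol, both in electronic energy in the gas phase. And for the remaining entry, set against B3LYP-D3(BJ)/def2-SVP, ωB97X-D/def2-TZVP//B3LYP-D3(BJ)/def2-SVP raises the barrier, counted from the minimum at the reactant end of the path, by 3.0 kcal/mol, both in electronic energy in the gas phase.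

That leaves the open chain on the right of the board. The step ends with a reaction energy of -24.2 kcal/mol in electronic energy between the minima at the two ends of the path at B3LYP-D3(BJ)/def2-SVP in the gas phase. The path closes with a reaction energy of -21.1 kcal/mol in electronic energy between the minima at the two ends of the path at ωB97M-V/def2-TZVP//B3LYP-D3(BJ)/def2-SVP in the gas phase.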